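On seeing the reactant `[H]/N=[C:1](/C[NH:7][C:8](=O)O)[N:2](C)C`, the forecaster thought of a tight four-centre exchange. What the drawn structures show is quickly listed. C1 is the carbon that bears the imine nitrogen, the dimethylamino nitrogen N2 and a methylene group. That methylene group is bonded to N7, and N7 is bonded to the carboxyl carbon C8. On the product side stand `[H]/N=[C:1]1/C[NH:7]1` and `C[N:2](C)[C:8](=O)O`. Two bonds form, N2-C8 and N7-C1. Two bonds break, N7-C8 and N2-C1. In the ring product a three-membered ring is drawn, made up of C1, the methylene carbon and N7, and the imine group stands outside that ring. In the second product the carboxyl group sits on the dimethylamino nitrogen.

The forecaster reasoned that the reactant gives up two kinds of stabilisation, the conjugation of N2 with C1 and that of N7 with C8. It reasoned that only the second kind would come back, in the new carbamic acid. The small ring with its exocyclic double bond was expected to cost further energy on top of that loss. The forecaster argued that an exchange of sigma bonds in so small an array should suffer from poor orbital overlap. It thought that the lone pairs on N2 and N7 could ease the exchange somewhat by attacking C8 and C1 in the manner of an addition. From these reasons the forecaster concluded that the barrier would be very high. The forecaster inferred that so costly a step should have a transition state that looks like the products, and it judged that transition state to be late. For N7-C1 the forecaster reasoned that the geometry of the small ring would force the two atoms close, so that this bond should be largely made at the transition state. For N7-C8 the forecaster expected a bond stretched a long distance beyond its reactant length, since the carboxyl group would be moving over to N2.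

The RGD1 data set gives the saddle point and the energies: electronic energies at B3LYP-D3/TZVP in the gas phase, each side as the set optimised it, each molecule on its own. Ours, on the set's geometries, are the bond orders (Wiberg, IAO basis) and the IAO charges, at B3LYP-D3(BJ)/def2-SVP. The set assigned the saddle point to this reaction with a trained classifier, and it reports no path followed from it at a DFT level.

At the saddle point the reacting atoms N2, C8, N7 and C1 form a ring of four atoms. The ring-closing contact comes out as N7-C1 measuring 1.59 Å at the transition state. The forecast of 1.60 Å for N7-C1 was 0.01 Å too long, which counts as a hit. The bond from N7 to the carboxyl carbon appears in the optimised structure as N7-C8 measuring 1.63 Å. On that distance: the forecast of 2.10 Å for N7-C8 was 0.47 Å too long. The remaining two sides of the four-atom ring are N2-C8 measuring 1.58 Å and N2-C1 measuring 1.95 Å. The bond orders say what these distances mean for the bonding: the bond order of N7-C1 at the transition state, 0.69, is smaller than that of N2-C8, 0.76, and the bond order of N2-C1 at the transition state, 0.40, is smaller than that of N7-C8, 0.65. Each bond order can be set against its values in the reactant and in the products. For the bonds at N7, N7-C1 has made 63% of its change in bond order at the transition state, and N7-C8 has made 45% of its change in bond order. For the bonds at N2, N2-C8 has made 63% of its change in bond order, and N2-C1 has made 65% of its change in bond order. Over the whole set, the four forming and breaking bonds have made 59% of their change in bond order on average. The evenness of the four changes is expressed by a synchronicity of 0.92 at the transition state. As to where the saddle point stands between the two sides, the blind forecast that the transition state would be late does not hold: this is a central transition state.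

The energies come next. The two products against the reactant give a reaction energy that comes to 48.3 kcal/mol. For the back reaction the data set has a reverse barrier of 42.8 kcal/mol above the separate products. In the forward direction the calculation finds a 91.0 kcal/mol barrier above the reactant. The blind forecast of 75.0 kcal/mol for the barrier was 16.0 kcal/mol too low.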